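`CC(=O)[C:3]#[N+:6][O-:7].CS[CH:2]=[CH2:5]`

How far along its path does the saddle point of this step lie, and does the step go with the others of its class?

Start with the ring in which the bonds change: at the saddle point the five reacting atoms C3, N6, O7, C5 and C2 form it, and the reaction as drawn is `CC(=O)[C:3]#[N+:6][O-:7].CS[CH:2]=[CH2:5]>>CS[C@@H:2]1[C:3](C(C)=O)=[N:6][O:7][CH2:5]1`.

The step drawn here, read from left to right, is a 1,3-dipolar cycloaddition of a nitrile oxide to an alkene.

Take the partners one at a time and read each of them around that ring. One partner, `CC(=O)[C:3]#[N+:6][O-:7]`, is the nitrile oxide. It contributes three atoms in a row: C3, N6 and O7. C3 is joined to N6 by a triple bond, and N6 carries a formal positive charge. O7 sits on N6 and carries a formal negative charge. C3 has one further neighbour, the carbonyl carbon of an acetyl group, and this places a ketone directly on a reacting atom.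

The other partner, `CS[CH:2]=[CH2:5]`, is methyl vinyl sulfide. It contributes the remaining two atoms, C2 and C5, joined by a double bond. C2 bears one hydrogen and the sulfur of a methylthio group. C5 is the unsubstituted methylene end, with two hydrogens.

Now compare the two sides of the reaction. Two bonds form in this step. C3-C2 joins the nitrile oxide carbon to the sulfur-bearing carbon, and O7-C5 joins the oxygen to the methylene end. C3-N6 drops to a double bond, and C2-C5 drops to a single bond.

The product, `CS[C@H:2]1[CH2:5][O:7][N:6]=[C:3]1C(C)=O`, has C2, C3, N6, O7 and C5 closed into one ring. Go around it atom by atom. C2 keeps its hydrogen and the methylthio group, and it is drawn as a stereocentre. C3 keeps the acetyl group and has its double bond to N6. C5 is a methylene group bonded to O7. The formal charges on N6 and O7 are gone. The acetyl and methylthio groups stand on neighbouring ring atoms, C3 and C2.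

A bond's progress is the share made of its change in Wiberg bond order from end to end of the path; the energies, electronic, in the gas phase, at B3LYP-D3(BJ)/def2-SVP, count from the complex of the two partners. This step's barrier is 18.2 kcal/mol and its reaction energy -33.2 kcal/mol. At the saddle point C3-C2 measures 2.19 Å (bond order 0.32) and O7-C5 measures 2.28 Å (bond order 0.25). On the mean the two forming bonds have come 29% of their way at the saddle point; the 1,461 steps of its class computed alike show a median of 26%, eight of ten between 21% and 31%: this step lies inside that span. These steps split at their median reaction energy, -34.6 kcal/mol: the more downhill half has its saddle points at a median of 24%, the other half at 29%: in this class the bonds have come less far at the saddle points of the more downhill steps; this step is of the less downhill half. Three classes computed alike, in the order of their median reaction energies, each with that median and with the median of how far the bonds have come at its saddle points: this step's own class, 1,461 steps: -34.6 kcal/mol, 26%; 195 steps of the kind a rearrangement of an isocyanide to a nitrile: -19.3 kcal/mol, 61%; 333 steps of the kind a cheletropic loss of carbon monoxide from a cyclic ketone to a diene: +28.4 kcal/mol, 58%. On the same geometries the more reliable ωB97M-V/def2-TZVP puts this step's reaction energy about 6 kcal/mol lower than B3LYP-D3(BJ)/def2-SVP does, which would make it about -39 kcal/mol. At ωB97M-V/def2-TZVP the median reaction energy for this step's class would be about -45 kcal/mol in place of -34.6 kcal/mol.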